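In the acylketene `N#CC[C:8](=[O:5])[CH:9]=[C:1]=[O:3]` the ketene carbon C1 bears the terminal oxygen O3 and is joined through C9 to the acyl carbon C8, which carries the carbonyl oxygen O5 and a cyanomethyl group. In the ketone `C[C:7](C(F)(F)F)=[O:2]` the carbonyl carbon C7 carries a methyl group, a trifluoromethyl group and the oxygen O2. The product `C[C@:7]1(C(F)(F)F)[O:5][C:8](CC#N)=[CH:9][C:1](=[O:3])[O:2]1` contains a six-membered ring with two ring oxygens. Two bonds form. O5-C7 forms between the acyl oxygen and the ketone carbon. C1-O2 forms between the ketene carbon and the ketone oxygen. As drawn, C8-C9 rises to a double bond, whereas O5-C8, C9-C1 and C7-O2 each become single bonds.

The forecaster reasoned that the ketene carbon is strongly electrophilic and that the lone pairs of O2 could add to it. It reasoned that C1-O2 should therefore develop before O5-C7. The closure of O5 onto C7 was thought to have the reverse polarity, and the forecaster expected the trifluoromethyl group to make that closure easy once O2 had attached. The forecaster argued that the same group should take density from O2 and make the attack on C1 somewhat harder. Because the two bonds seemed so unlike in character, the forecaster pictured one saddle point ruled by C1-O2, with a separate ring-closing phase expected beyond it, so that the path would run in two stages. The saddle point was expected to be central in overall progress. For the height of the barrier the forecaster thought of ketene cycloadditions of this kind as easy and expected the fluorinated ketone to add to the cost.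

Two conventions are needed for following the path. For the energies, the level is B3LYP-D3(BJ)/def2-SVP in the gas phase and the energies are given in electronic energy, unless something else is named; a barrier is counted from the complex of the two partners. For the bonds, by bond order is meant the Wiberg bond order in the IAO basis, by charge the IAO charge.

The things to look at on the reactant side of the saddle point are the two oxygen-carbon contacts: at 25% of the stretch of the path in which the bonds change the electronic energy at B3LYP-D3(BJ)/def2-SVP in the gas phase is 4.2 kcal/mol above the complex of the two partners, with O5-C7 at 2.21 Å (bond order 0.13), C1-O2 at 2.23 Å (0.12). The next question is where the top of the profile lies, and the transition state comes at 46% of the stretch of the path in which the bonds change. Its height comes out as a barrier of 5.3 kcal/mol in electronic energy above the complex of the two partners at B3LYP-D3(BJ)/def2-SVP in the gas phase. The same geometries give a barrier of 8.8 kcal/mol in electronic energy above the complex of the two partners at ωB97M-V/def2-TZVP//B3LYP-D3(BJ)/def2-SVP in the gas phase. On the height: the blind forecast of 14.0 kcal/mol for the barrier in electronic energy above the complex of the two partners at B3LYP-D3(BJ)/def2-SVP in the gas phase was 8.7 kcal/mol too high. As for the place of the saddle point, the blind forecast that the transition state would be central does not hold: judged by how far the bond changes have come, the transition state is early.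

How do the two new bonds stand relative to each other at the top? In the calculation, at the transition state, C1-O2 and O5-C7 are about equally far along. Beyond the saddle point the same two contacts are again the ones to watch: at 77% of the stretch of the path in which the bonds change the electronic energy at B3LYP-D3(BJ)/def2-SVP in the gas phase is 3.1 kcal/mol below the complex of the two partners, with O5-C7 at 1.72 Å (bond order 0.62), C1-O2 at 1.64 Å (0.65). The midpoints of the two changes can be located as well: C1-O2 is half changed at 65% of the stretch of the path in which the bonds change, and O5-C7 is half changed at 66% of that stretch. Concerning the sequence, the blind forecast that C1-O2 would change before O5-C7 along the path stays open: the calculation does not settle it. The forecast that the path would run in two stages does not hold: the path has a single stage.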